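A: The step as drawn: `C=CC(N(C[CH:9]=[CH2:7])c1[c:2]c(c(OC)cc1N(C)C)Nc1nccc(n1)N1Cc2c(CC1)scc2)=O>>[C@@H:9]1([CH2:7])[c:2]2c(Nc3nccc(N4Cc5ccsc5CC4)n3)c(OC)cc(N(C)C)c2N(C1)C(C=C)=O`. C2 is the radical carbon of the benzene ring. It sits between the ring carbon that bears the amide nitrogen and the ring carbon that bears the linking amine nitrogen. The amide nitrogen also carries the acryloyl group and the allyl group, whose inner carbon is C9 and whose methylene end is C7. The dimethylamino group sits on the ring carbon on the far side of the amide nitrogen.

B: Which bonds change?

A: C9-C2 forms, and C7-C9 drops to a single bond.

B: What kind of step is that?

A: In kind, the step is a five-membered ring closure by an aryl radical onto an allyl group.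

B: What did the blind forecast expect from the structures alone?

A: The forecaster reasoned that the in-plane radical at C2 would be highly reactive. It argued that gaining a carbon-carbon bond at the cost of a pi bond would be strongly exothermic. It judged that such a step should have an early transition state and a low intrinsic barrier.

B: And the cost?

A: The forecaster expected the main cost to be geometric. It reasoned that the allyl arm would have to fold to bring C9 near C2. Freezing the rotors of the tether should add an entropic penalty in free energy. The forecaster expected C9-C2 to be long at an early transition state.

B: How far apart are those two carbons at the saddle point?

A: The saddle point shows C9-C2 of length 2.28 Å in the transition state and C7-C9 at 1.35 Å at the saddle. The forecast of 2.33 Å for C9-C2 is 0.05 Å longer than the calculated value. The reactant has C7-C9 of length 1.32 Å at the reactant end. The product has C9-C2 at 1.53 Å in the path's last minimum and C7-C9 at 1.48 Å at the path's end.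

B: What is the barrier?

A: For the energies, barriers count from the minimum on the reactant side, in gas-phase free energy (298 K and 1 atm, low modes after Grimme). The source of both energies and geometries is the neural network potential OrbMol v2. The calculation gives a 5.6 kcal/mol barrier. The blind guess of 6.0 kcal/mol for the barrier lies 0.4 kcal/mol over the calculated value. One starting conformer stands behind the barrier.

B: And the product side?

A: Overall the step has a reaction energy that comes to -28.8 kcal/mol from the first minimum to the last. The potential was fitted to ωB97M-V with def2-TZVPD.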